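`C/[C:4](=[N:8]/N)[NH:1][CH:3](C)C`

Question: what does replacing the hydrogen on N1 by an amino group do to the barrier of the shift of the isopropyl group from N1 to N8, and to the transition state?

Both reactants carry the same frame. C4 bears a methyl group and sits between N1 and N8. N8 carries an amino group, and N1 carries the isopropyl group through C3. In the hydrogen member, `C/[C:4](=[N:8]/N)[NH:1][CH:3](C)C`, the remaining place on N1 holds a hydrogen; in the amino member, `C/[C:4](=[N:8]/N)[N:1](N)[CH:3](C)C`, it holds a second amino group. The varied group therefore stands directly on a reacting atom, the nitrogen whose bond to C3 breaks. Between reactant and product C3-N1 breaks and C3-N8 forms. The reacting atoms N1, C4, N8 and C3 form a ring of four atoms at the transition state. The products are `[H]/N=C(\C)N(N)C(C)C` and `C/C(=N\N)N(N)C(C)C`.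

The forecaster pictured C3 at the saddle point as a cation-like carbon kept in place by the lone pairs of the two nitrogens. It reasoned that a better donating nitrogen, or a raised reactant, should bring the barrier down. The forecaster thought that a neighbouring lone pair would unsettle N1 in the amino reactant, and that this repulsion would be relieved at the saddle point and in the product. It reasoned that such a nitrogen would also grip C3 more strongly at the saddle point. The extra size of the amino group was expected to work the other way, though weakly. On balance the forecaster expected an advantage for the amino member.

For the energies, energies are given in electronic energy at B3LYP-D3/TZVP in the gas phase, unless something else is named, and a barrier is counted from the reactant as the data set optimised it on its own. The energies are the RGD1 data set's own, at B3LYP-D3/TZVP; the set assigned each saddle point to its reaction with a trained classifier and reports no path followed from any of them at a DFT level; bond orders and charges are ours, at B3LYP-D3(BJ)/def2-SVP on the data set's geometries. The calculation gives the effect of the change directly: the barrier in electronic energy at B3LYP-D3/TZVP in the gas phase (above the reactant as the data set optimised it on its own) of the amino member lies 5.2 kcal/mol below that of the hydrogen member. On which member it is: the blind forecast that the amino member would have the lower barrier holds: the barrier in electronic energy at B3LYP-D3/TZVP in the gas phase (above the reactant as the data set optimised it on its own) for the amino member, 63.1 kcal/mol, is lower than that for the hydrogen member, 68.3 kcal/mol. On the size of the gap: the blind forecast of 4.0 kcal/mol for the gap by which the amino member would lie below the other, both barriers taken in electronic energy at B3LYP-D3/TZVP in the gas phase (above the reactant as the data set optimised it on its own), came out 1.2 kcal/mol too small, which counts as a hit.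

Now the two transition states, where bond orders are Wiberg bond orders in the IAO basis, at B3LYP-D3(BJ)/def2-SVP on the data set's geometries. The changed group stands on N1. The bond to ask about is C3-N1, set against C3-N8. For the hydrogen member, at the transition state of the hydrogen member, C3-N1 is further along than C3-N8, and C3-N1 at the transition state of the hydrogen member, 2.26 Å, is shorter than C3-N8, 2.32 Å. For the amino member, at the transition state of the amino member, C3-N1 is further along than C3-N8, and C3-N8 at the transition state of the amino member, 2.30 Å, and C3-N1, 2.27 Å, are about the same. Side by side, the two members are about the same in the C3-N8 distance, the C3-N1 distance, the share of its change in bond order that C3-N8 has made and the share of its change in bond order that C3-N1 has made, all at the transition state. On its position, the transition state is central in both members. What remains is the product side of each step: the reaction energy in electronic energy at B3LYP-D3/TZVP in the gas phase (between the molecules of the two sides, each as the data set optimised it on its own) for the amino member, 0.0 kcal/mol, is lower than that for the hydrogen member, 4.8 kcal/mol.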